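In `Br[C:3]([CH:9]=[CH2:5])=[CH2:6]` the bromine sits on C3, an inner carbon of the four-carbon chain. C3 is double-bonded to the methylene end C6 and single-bonded to C9, and C9 is double-bonded to the second methylene end C5. C6 stands right beside the bromine-bearing carbon, and C5 is separated from it by C9. In `Clc1cccc(C[CH:1]=[O:7])c1` the carbonyl carbon C1 carries one hydrogen and a methylene group leading to a chlorophenyl ring, and O7 is the carbonyl oxygen.

Which bonds can form between them? One way of joining the two is drawn as `Br[C:3]([CH:9]=[CH2:5])=[CH2:6].Clc1cccc(C[CH:1]=[O:7])c1>>Clc1cccc(C[C@H:1]2[CH2:5][CH:9]=[C:3](Br)[CH2:6][O:7]2)c1`. Here C5-C1 forms and C6-O7 forms, and `Clc1cccc(C[C@H:1]2[CH2:5][CH:9]=[C:3](Br)[CH2:6][O:7]2)c1` closes a six-membered ring. C9-C3 rises to a double bond, while C5-C9, C3-C6 and C1-O7 each drop to a single bond. The other way joins the same atoms crosswise, as `Br[C:3]([CH:9]=[CH2:5])=[CH2:6].Clc1cccc(C[CH:1]=[O:7])c1>>Clc1cccc(C[C@@H:1]2[CH2:6][C:3](Br)=[CH:9][CH2:5][O:7]2)c1`. Here C6-C1 forms and C5-O7 forms, and the ring of `Clc1cccc(C[C@@H:1]2[CH2:6][C:3](Br)=[CH:9][CH2:5][O:7]2)c1` again has its double bond between C3 and C9. The first way bears the name para and the second the name meta. The bonds of endo and exo are the same on each side, and the four paths go by the names endo para, exo para, endo meta and exo meta.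

What would one expect from these structures? The forecaster reasoned that C1 would be the electrophilic end of the carbonyl and that its new bond would run ahead of the carbon-oxygen bond. Cationic charge was expected to spread over the three diene carbons not yet bonded. On the meta paths the bromine on C3 would stand at a terminus of that allylic fragment. The forecaster reasoned that a lone pair of this bromine would stabilize the charge. On the para paths the bromine would stand on the central atom of the fragment, and its lone pair could not help there. The oxygen would also have to close onto C6 right beside the bromine. The forecaster expected that both meta barriers would lie below both para barriers. The forecaster thought that the chloroaryl ring could fold over the diene in the endo arrangement, and that this contact would lower the energy. The forecaster expected that endo would lie below exo within each pair, and that the meta-para gap would exceed the endo-exo gap.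

Energies are given in electronic energy at ωB97M-V/def2-TZVP//B3LYP-D3(BJ)/def2-SVP in the gas phase and a barrier is counted from the separated molecules, unless something else is named. Now the four barriers. The blind forecast that the barriers would rise in the order the endo meta path, the exo meta path, the endo para path and the exo para path holds as far as the calculation tells them apart: in rising order of the barrier in electronic energy above the separated molecules at ωB97M-V/def2-TZVP//B3LYP-D3(BJ)/def2-SVP in the gas phase: the endo meta path, 23.4 kcal/mol, and the exo meta path, 23.5 kcal/mol, about the same; the endo para path, 24.7 kcal/mol; the exo para path, 25.8 kcal/mol.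

Next, the two meta paths side by side. The barrier in electronic energy above the separated molecules at ωB97M-V/def2-TZVP//B3LYP-D3(BJ)/def2-SVP in the gas phase of the endo meta path and that of the exo meta path lie 0.1 kcal/mol apart, which counts as about the same. The endo meta path and the exo meta path lie too close to name a winner.

What separates the two endo paths? The barrier in electronic energy above the separated molecules at ωB97M-V/def2-TZVP//B3LYP-D3(BJ)/def2-SVP in the gas phase of the endo para path lies 1.3 kcal/mol above that of the endo meta path. The whole series spans a range of 2.4 kcal/mol between the lowest and the highest value of the barrier in electronic energy above the separated molecules at ωB97M-V/def2-TZVP//B3LYP-D3(BJ)/def2-SVP in the gas phase in the series.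

What do the transition states look like? On each path the reacting atoms form a ring of six atoms. Bond orders are Wiberg bond orders in the IAO basis, at B3LYP-D3(BJ)/def2-SVP.

The saddle point of the endo para path has C5-C1 at 2.04 Å and C6-O7 at 2.03 Å at the transition state of the endo para path. C5-C1 stands at 48% of its change in bond order, and C6-O7 stands at 37% of its change in bond order.

The optimised structure of the exo meta path has C6-C1 at 2.03 Å and C5-O7 at 2.07 Å at the transition state of the exo meta path. C6-C1 stands at 48% of its change in bond order, and C5-O7 stands at 34% of its change in bond order.

The exo para path shows C5-C1 at 2.06 Å and C6-O7 at 2.02 Å at the transition state of the exo para path. C5-C1 stands at 46% of its change in bond order, and C6-O7 stands at 37% of its change in bond order.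

The endo meta path comes to C6-C1 at 2.08 Å and C5-O7 at 2.01 Å at the transition state of the endo meta path. C6-C1 stands at 45% of its change in bond order, and C5-O7 stands at 36% of its change in bond order.

Where on the path do these saddle points stand? The transition state is central in all four paths.

Now the products. In rising order of the reaction energy in electronic energy between the separate, relaxed molecules of the two sides at ωB97M-V/def2-TZVP//B3LYP-D3(BJ)/def2-SVP in the gas phase: the endo meta path, -30.1 kcal/mol, and the exo meta path, -29.9 kcal/mol, and the endo para path, -29.8 kcal/mol, and the exo para path, -29.5 kcal/mol, about the same.

One further set of barriers remains. The endo para path has a 17.5 kcal/mol barrier in electronic energy above the separated molecules at B3LYP-D3(BJ)/def2-SVP in the gas phase on the endo para path. The exo meta path shows a 17.1 kcal/mol barrier in electronic energy above the separated molecules at B3LYP-D3(BJ)/def2-SVP in the gas phase on the exo meta path. The exo para path comes to a 19.3 kcal/mol barrier in electronic energy above the separated molecules at B3LYP-D3(BJ)/def2-SVP in the gas phase on the exo para path. The endo meta path has a 17.2 kcal/mol barrier in electronic energy above the separated molecules at B3LYP-D3(BJ)/def2-SVP in the gas phase on the endo meta path.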